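I start from the drawing: `[CH:7]#[N+:3][CH2-:1].N#CC[C:4]1=[CH:6]CCCC1>>N#CC[C@@:4]12CCCC[C@@H:6]1[CH2:1][N:3]=[CH:7]2`. In `[CH:7]#[N+:3][CH2-:1]`, C7 carries a hydrogen, N3 is the middle atom and C1 is a methylene end. In `[CH2-:1][N+:3]#[C:7]C`, C7 carries a methyl group, and N3 and C1 stay as they were. The other partner is `N#CC[C:4]1=[CH:6]CCCC1` in both members. C4 carries the cyanomethyl arm and two ring carbons. C6 carries one hydrogen and one ring carbon. I read two bonds that form: C7-C4 and C1-C6. The product `N#CC[C@:4]12[CH:7]=[N:3][CH2:1][C@H:6]1CCCC2` holds a five-membered ring beside the six-membered one. I fix the one change now: it sits on C7, an atom that gains a bond.

What would that change do? The forecaster reasoned that C7 must reach a carbon already flanked by a ring methylene and the cyanomethyl arm. It reasoned that a methyl group on C7 would meet those groups in the forming ring, while hydrogen would meet much less repulsion there. The forecaster argued that an alkyl group on C7 would stabilize the dipole in its ground state. It expected a stabilized dipole to have further to climb to the transition state. The forecaster concluded that the hydrogen member would have the lower barrier, and it expected the gap to come mainly from the forming C7-C4 bond.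

The level is ωB97M-V/def2-TZVP//B3LYP-D3(BJ)/def2-SVP in the gas phase, the energies are given in electronic energy and a barrier is counted from the separated molecules, unless something else is named. The blind forecast that the hydrogen member would have the lower barrier does not hold: the barrier in electronic energy above the separated molecules at ωB97M-V/def2-TZVP//B3LYP-D3(BJ)/def2-SVP in the gas phase for the hydrogen member, 9.5 kcal/mol, is higher than that for the methyl member, 7.4 kcal/mol. On the size of the gap, the blind forecast of 2.0 kcal/mol for the gap by which the hydrogen member would lie below the other, both barriers taken in electronic energy above the separated molecules at ωB97M-V/def2-TZVP//B3LYP-D3(BJ)/def2-SVP in the gas phase, came out 4.1 kcal/mol too large. Set member beside member, the barrier in electronic energy above the separated molecules at ωB97M-V/def2-TZVP//B3LYP-D3(BJ)/def2-SVP in the gas phase of the methyl member lies 2.1 kcal/mol below that of the hydrogen member.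

I turn to the two transition states now. By bond order is meant the Wiberg bond order in the IAO basis, by charge the IAO charge, at B3LYP-D3(BJ)/def2-SVP. The bond at the changed atom comes up for inspection here, together with the two alkene carbons. The two members are about the same in the C7-C4 distance, the charge on C4 and the charge on C6, all at the transition state.

Next I set the two forming bonds against each other, one member at a time. C7-C4 at the transition state of the hydrogen member, 2.35 Å, is shorter than C1-C6, 2.42 Å. How far along are the two bonds there? At the transition state of the hydrogen member, C1-C6 and C7-C4 are about equally far along. Now the methyl member, with the same two questions. C7-C4 at the transition state of the methyl member, 2.36 Å, is shorter than C1-C6, 2.45 Å. C1-C6 and C7-C4 are about equally far along at the transition state of the methyl member. And where on the path do these saddle points stand? The transition state is early in both members.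

I look at charge now, beginning with the atom that carries the change. The charge on C7 at the transition state of the hydrogen member, -0.13 e, is more negative than that at the transition state of the methyl member, 0.06 e. And C1, at the other end of the three-atom chain? The charge on C1 at the transition state of the methyl member, -0.24 e, is more negative than that at the transition state of the hydrogen member, -0.21 e.

Where does the step end? The reaction energy in electronic energy between the separate, relaxed molecules of the two sides at ωB97M-V/def2-TZVP//B3LYP-D3(BJ)/def2-SVP in the gas phase for the methyl member, -75.7 kcal/mol, is lower than that for the hydrogen member, -72.5 kcal/mol.

One more pair of barriers remains for me to read. The barrier in electronic energy above the separated molecules at B3LYP-D3(BJ)/def2-SVP in the gas phase for the hydrogen member, 6.5 kcal/mol, is higher than that for the methyl member, 3.9 kcal/mol.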